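The bonds to make and break carry their heavy-atom labels in the drawn reaction: `CS[C:5](=[S:7])[O:6][C@@H:1](CC#N)[CH3:8]>>CS[C:5]([SH:7])=[O:6].N#CC[CH:1]=[CH2:8]`. The step drawn here, read from left to right, is a Chugaev elimination. Going down the list: H8-S7 forms, H8-C8 breaks, and C1-O6 breaks. Three other bonds change order: C8-C1 rises to a double bond, O6-C5 rises to a double bond, and C5-S7 drops to a single bond.

The reactant `CS[C:5](=[S:7])[O:6][C@H:1]([CH3:8])CC#N` is one molecule, a xanthate ester. Its central carbon, C5, bears three groups: the thione sulfur S7 through a double bond, the ester oxygen O6, and a methylthio group. That methylthio group stands outside the list of changing bonds and stays on C5 throughout. O6 links C5 to C1, a stereocentre carrying one hydrogen, a cyanomethyl group and the methyl carbon C8. H8 is one of the three hydrogens on C8. The cyano group hangs on the methylene of the cyanomethyl arm, and none of its atoms carries a label. At the saddle point the reacting atoms form a ring of six atoms: S7, C5, O6, C1, C8 and H8.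

Two molecules come out. The alkene `[CH2:8]=[CH:1]CC#N` has its new double bond between C1 and C8, with C1 bearing its hydrogen and the cyanomethyl group, and C8 now a methylene end. In `CS[C:5](=[O:6])[SH:7]`, O6 is a carbonyl oxygen on C5, and S7 is a thiol sulfur holding the former H8.

Gas phase, electronic energies, barriers from the reactant at its lowest located minimum; the geometries come from B3LYP-D3(BJ)/def2-SVP. This step's barrier is 47.1 kcal/mol at M06-2X/def2-TZVP and 46.0 kcal/mol at ωB97M-V/def2-TZVP: it moves by -1.1 kcal/mol. Among the 105 steps of its class computed alike the median move is -1.6 kcal/mol; between -2.0 kcal/mol and -1.1 kcal/mol lie eight of ten: this step lies at the upper edge of that span. What to allow for on a next step of this class computed alike: 0.5 kcal/mol around the barrier at M06-2X/def2-TZVP with the class's median added, as in eight of ten or more of these steps. On this step itself 47.1 kcal/mol with the median added gives 45.5 kcal/mol, 0.5 kcal/mol from the 46.0 kcal/mol at ωB97M-V/def2-TZVP: within that allowance; with nothing added the two barriers lie 1.1 kcal/mol apart; this step is itself among the 105 steps counted.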